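Bonds to make and break, by label, in `CC(C)(C)/[C:4](=[N:2]\C)[C:3](C)=[N+:7]=[N-:5]>>CC(C)(C)[c:4]1[n:2](C)[n:5][n:7][c:3]1C`: N2-N5 is the new bond, and no bond drawn on the left is gone on the right.

The step drawn here, read from left to right, is a ring closure of an alpha-diazoimine to a 1,2,3-triazole.

Left side: an open chain with no ring anywhere. C4 carries a tert-butyl group and is double-bonded to the imine nitrogen N2, which carries a methyl group. C4 is also single-bonded to C3. C3 carries a methyl group of its own and the diazo group, drawn with C3 double-bonded to N7 and N7 double-bonded to the terminal N5. Formal charges on this side: plus on N7, minus on N5.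

Right side: a five-membered ring, running N2, N5, N7, C3, C4 and back to N2, with no formal charges left. In the drawing with localised bonds, N2-C4 and C3-N7 each drop to a single bond and C4-C3 rises to a double bond. N2 now has three single-bonded neighbours: N5, C4 and its methyl carbon. N5 has two neighbours, N2 and N7, and carries no substituent.

A reaction energy is the difference between the reactant and the product, each at its lowest located minimum; one set of geometries, optimised at B3LYP-D3(BJ)/def2-SVP, serves both levels; all energies are electronic energies in the gas phase.

This step's reaction energy reads -34.9 kcal/mol at M06-2X/def2-TZVP and -37.8 kcal/mol at ωB97M-V/def2-TZVP: the reaction energy shifts by -2.9 kcal/mol.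

Within the class, over 92 counted steps, the median shift is -2.4 kcal/mol, with eight of ten between -2.9 kcal/mol and -1.8 kcal/mol; among those counted, this step lies at the lower end of that span.

For a further step in this class, the reaction energy at ωB97M-V/def2-TZVP is estimated as the one at M06-2X/def2-TZVP less 2.4 kcal/mol, with a margin of 0.6 kcal/mol (how far that span reaches from its median); the margin is on the shift between the two levels alone, not on how accurate either level is.

On this step: -34.9 kcal/mol less 2.4 kcal/mol gives -37.3 kcal/mol; the value computed at ωB97M-V/def2-TZVP is -37.8 kcal/mol, a gap of 0.5 kcal/mol, inside the margin.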